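`[N-:7]=[N+:4]=[O:9].COC[C:6](C(=O)OC)=[CH2:8]`

The ring of reacting atoms at the saddle point has five members: O9, N4, N7, C6 and C8. Three of them come from `[N-:7]=[N+:4]=[O:9]`, the chain O9, N4, N7, with a formal positive charge on N4 and a formal negative charge on N7. The other two are the double-bonded carbons of `[CH2:8]=[C:6](COC)C(=O)OC`. C8 is the methylene end of that alkene, and C6 carries the ester group and the methoxymethyl group. The step drawn here, read from left to right, is a 1,3-dipolar cycloaddition of nitrous oxide to an alkene. Two bonds form: the new bond O9-C8 at the methylene end and the new bond N7-C6 at the substituted carbon. O9-N4 drops to a single bond, and C8-C6 drops to a single bond. The product `COC[C@@:6]1(C(=O)OC)[CH2:8][O:9][N:4]=[N:7]1` is drawn as a ring of five atoms without formal charges, in which a double bond joins N7 and N4 and C6 still carries both of its groups.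

The saddle point and the minima on both sides were optimised at B3LYP-D3(BJ)/def2-SVP, and every other level here is a single point on those geometries. How far does the barrier differ from level to level? How high is it at each one? Unless something else is named, an energy here is an electronic energy at B3LYP-D3(BJ)/def2-SVP in the gas phase, and a barrier is counted from the separated molecules.

The first level to take keeps the functional of the geometry's own level and changes the basis set. Going from B3LYP-D3(BJ)/def2-SVP to B3LYP-D3(BJ)/6-31G(d)//B3LYP-D3(BJ)/def2-SVP, in electronic energy in the gas phase, lowers the barrier, counted from the separated molecules, by 2.3 kcal/mol. The next level keeps that basis set and changes the functional. Going from B3LYP-D3(BJ)/def2-SVP to M06-2X/6-31G(d)//B3LYP-D3(BJ)/def2-SVP, in electronic energy in the gas phase, raises the barrier, counted from the separated molecules, by 2.3 kcal/mol. The two remaining levels share one basis set and differ in their functional. Going from B3LYP-D3(BJ)/def2-SVP to ωB97M-V/def2-TZVP//B3LYP-D3(BJ)/def2-SVP, in electronic energy in the gas phase, raises the barrier, counted from the separated molecules, by 4.9 kcal/mol. Going from B3LYP-D3(BJ)/def2-SVP to ωB97X-D/def2-TZVP//B3LYP-D3(BJ)/def2-SVP, in electronic energy in the gas phase, raises the barrier, counted from the separated molecules, by 8.2 kcal/mol.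

The barriers themselves come next, in the same order of levels, with the geometry's own level in front. The barrier in electronic energy above the separated molecules in the gas phase, always with the saddle point and the minima on both sides as optimised at B3LYP-D3(BJ)/def2-SVP, comes to 24.2 kcal/mol at B3LYP-D3(BJ)/def2-SVP, 21.9 kcal/mol at B3LYP-D3(BJ)/6-31G(d), 26.5 kcal/mol at M06-2X/6-31G(d), 29.2 kcal/mol at ωB97M-V/def2-TZVP and 32.4 kcal/mol at ωB97X-D/def2-TZVP.

What, then, is the energy of the product side at each level? For the step as drawn, the calculation gives a reaction energy in electronic energy between the separate, relaxed molecules of the two sides at B3LYP-D3(BJ)/def2-SVP in the gas phase that comes to -4.5 kcal/mol. Next in the order stands a reaction energy in electronic energy between the separate, relaxed molecules of the two sides at B3LYP-D3(BJ)/6-31G(d)//B3LYP-D3(BJ)/def2-SVP in the gas phase that comes to -8.5 kcal/mol. After it comes a reaction energy in electronic energy between the separate, relaxed molecules of the two sides at M06-2X/6-31G(d)//B3LYP-D3(BJ)/def2-SVP in the gas phase that comes to -13.9 kcal/mol. The calculation then arrives at a reaction energy in electronic energy between the separate, relaxed molecules of the two sides at ωB97M-V/def2-TZVP//B3LYP-D3(BJ)/def2-SVP in the gas phase that comes to -8.9 kcal/mol. The series closes with a reaction energy in electronic energy between the separate, relaxed molecules of the two sides at ωB97X-D/def2-TZVP//B3LYP-D3(BJ)/def2-SVP in the gas phase that comes to -4.2 kcal/mol.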